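In `CC[C:4]([CH:2]=[CH2:9])=[CH2:8].FC[CH:6]=[O:3]>>CC[C:4]1=[CH:2][CH2:9][O:3][C@@H:6](CF)[CH2:8]1` an ethyl group sits on C4, right next to the reacting methylene end C8, while the other reacting end, the methylene C9, is joined to C2, which bears one hydrogen and no other group. A fluoromethyl group sits on C6, the aldehyde carbon, and O3 is the oxygen double-bonded to it. Two bonds form, C8-C6 and C9-O3, and the product holds a ring of six atoms with one oxygen in it. C4-C2 rises to a double bond. C8-C4 drops to a single bond, C2-C9 drops to a single bond, and C6-O3 drops to a single bond. As drawn, from left to right, this step is a hetero-Diels-Alder reaction of a diene with a heterodienophile. At the saddle point the reacting atoms form a ring of six atoms, and the path is the exo one.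

All of this is bookkeeping of bonds, and it names no height. Before anyone quotes "the barrier" of this step, what has to be known? Which kind of energy is meant, and counted from where? How far does the figure move when the kind of energy changes?

A convention comes before any number: here the level is ωB97M-V/def2-TZVP//B3LYP-D3(BJ)/def2-SVP in the gas phase, energies are told in electronic energy and a barrier is measured from the separated molecules, save where something else is named. The calculation gives this saddle point a barrier of 22.6 kcal/mol at ωB97M-V/def2-TZVP//B3LYP-D3(BJ)/def2-SVP in the gas phase, in electronic energy, above the separated molecules.

Is that bare figure the whole climb? What stands once the zero-point energy is counted? The step then carries a barrier of 24.7 kcal/mol at ωB97M-V/def2-TZVP//B3LYP-D3(BJ)/def2-SVP in the gas phase, in electronic energy with zero-point energy, above the separated molecules.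

Heat is the next thing to ask about. The enthalpy of activation is the difference in enthalpy between the saddle point and the separated molecules. For this step the computed climb is a barrier of 23.8 kcal/mol at ωB97M-V/def2-TZVP//B3LYP-D3(BJ)/def2-SVP in the gas phase, in enthalpy, above the separated molecules.

What stands once free energy is the measure? The same saddle point now shows a barrier of 37.1 kcal/mol at ωB97M-V/def2-TZVP//B3LYP-D3(BJ)/def2-SVP in the gas phase, in free energy (harmonic, 1 atm), above the separated molecules. How much hangs on the treatment of the low vibrational modes? Their replacement yields a barrier of 37.8 kcal/mol at ωB97M-V/def2-TZVP//B3LYP-D3(BJ)/def2-SVP in the gas phase, in free energy (low modes after Grimme, 1 atm), above the separated molecules. And what of the standard state, which is a choice of convention? Moving to the other one gives a barrier of 35.9 kcal/mol at ωB97M-V/def2-TZVP//B3LYP-D3(BJ)/def2-SVP in the gas phase, in free energy (low modes after Grimme, 1 M), above the separated molecules. The same move for the harmonic modes gives a barrier of 35.2 kcal/mol at ωB97M-V/def2-TZVP//B3LYP-D3(BJ)/def2-SVP in the gas phase, in free energy (harmonic, 1 M), above the separated molecules.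

One question remains: where does the step lead? The path ends in a -27.5 kcal/mol reaction energy at B3LYP-D3(BJ)/def2-SVP in the gas phase, in electronic energy, between the minima at the two ends of the path. The step closes with a -28.8 kcal/mol reaction energy at ωB97M-V/def2-TZVP//B3LYP-D3(BJ)/def2-SVP in the gas phase, in electronic energy, between the minima at the two ends of the path.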